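Question: for the fragmentation of `[CH2:7]=[CH:4][CH:3](N)[C:6](=C)[NH:5]C` into `C/C=C\N` and `C=C=NC`, how high is the barrier at each of three levels of theory when the geometries stay those of one level?

At the saddle point the reacting atoms form a ring of six: H5, N5, C6, C3, C4 and C7. The labelled reaction is `C=[C:6]([NH:5]C)[CH:3](N)[CH:4]=[CH2:7]>>N/[CH:3]=[CH:4]\[CH3:7].C=[C:6]=[N:5]C`. In the reactant, N5 carries a methyl group and H5 and is bonded to C6, which also holds a terminal methylene group. C6 is joined to C3, the carbon that bears the amino group, and C3 is joined to the vinyl unit made of C4 and C7. Reading round the ring gives the changes. The N5-H5 bond breaks. The C7-H5 bond forms, so C7 becomes a methyl carbon. The C6-C3 bond breaks, and that cut divides the molecule into two fragments. The N5-C6 bond rises to a double bond, which leaves C6 doubly bonded on both sides in `C=C=NC`. The C3-C4 bond rises to a double bond, and the C7-C4 bond drops to a single bond, which gives `C/C=C\N`. Two bonds break and one forms in the same step.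

The saddle point and the minima on both sides were optimised at B3LYP-D3(BJ)/def2-SVP in the gas phase; the other levels are single points on those geometries. What is open? How high is the barrier at the geometry's own level? What do the other levels give for it? Where does the product end of the path lie? By how much does the barrier move with each change of level?

A convention comes before any energy: barriers are counted from the minimum at the reactant end of the path; unless something else is named they are given in electronic energy, in the gas phase, at B3LYP-D3(BJ)/def2-SVP.

For the climb to the six-membered ring, the calculation gives a barrier of 57.1 kcal/mol in electronic energy above the minimum at the reactant end of the path at B3LYP-D3(BJ)/def2-SVP in the gas phase. The second value is a barrier of 58.2 kcal/mol in electronic energy above the minimum at the reactant end of the path at B3LYP/def2-SVP//B3LYP-D3(BJ)/def2-SVP in the gas phase. The third value is a barrier of 63.8 kcal/mol in electronic energy above the minimum at the reactant end of the path at ωB97M-V/def2-TZVP//B3LYP-D3(BJ)/def2-SVP in the gas phase.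

Now the two ends of the path. The calculation gives a 20.1 kcal/mol reaction energy in electronic energy between the minima at the two ends of the path at B3LYP-D3(BJ)/def2-SVP in the gas phase. Next comes an 18.5 kcal/mol reaction energy in electronic energy between the minima at the two ends of the path at B3LYP/def2-SVP//B3LYP-D3(BJ)/def2-SVP in the gas phase. Then comes a 21.7 kcal/mol reaction energy in electronic energy between the minima at the two ends of the path at ωB97M-V/def2-TZVP//B3LYP-D3(BJ)/def2-SVP in the gas phase.

Now the shifts, in the same order of levels. According to the calculation, going from B3LYP-D3(BJ)/def2-SVP to B3LYP/def2-SVP//B3LYP-D3(BJ)/def2-SVP, in electronic energy in the gas phase, raises the barrier, counted from the minimum at the reactant end of the path, by 1.1 kcal/mol. Likewise, going from B3LYP-D3(BJ)/def2-SVP to ωB97M-V/def2-TZVP//B3LYP-D3(BJ)/def2-SVP, in electronic energy in the gas phase, raises the barrier, counted from the minimum at the reactant end of the path, by 6.7 kcal/mol.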